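Start with the drawing: `c1coc(/[CH:7]=[CH:5]/[CH:9]=[CH2:8])c1.O=C1C=CC(=O)[CH:6]=[C:2]1Br>>O=C1C=CC(=O)[C@H:6]2[C@@H:7](c3ccco3)[CH:5]=[CH:9][CH2:8][C@@:2]12Br`. On the open-chain partner, C7 carries the furan ring and C8 is a bare methylene end, with C5 and C9 between them. The other partner is a six-membered ring with two carbonyl groups. In it, C2 carries the bromine, C6 carries a hydrogen, and each of the two sits next to a carbonyl carbon.

The step drawn here, read from left to right, is a Diels-Alder reaction.

Two bonds form, C8-C2 and C7-C6. C9-C5 rises to a double bond. C8-C9 drops to a single bond, C5-C7 drops to a single bond, and C2-C6 drops to a single bond. The bromine stays on C2 and the furan ring stays on C7. The transition state is endo, and its reacting atoms form a ring of six atoms.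

How high is the barrier to all this, and does one saddle point give one number? Energies are given in electronic energy at ωB97M-V/def2-TZVP//B3LYP-D3(BJ)/def2-SVP in the gas phase and a barrier is counted from the separated molecules, unless something else is named. On that basis, the calculation arrives at a barrier of 13.2 kcal/mol at ωB97M-V/def2-TZVP//B3LYP-D3(BJ)/def2-SVP in the gas phase, in electronic energy, above the separated molecules.

What does someone get who takes the same saddle point to other methods? With the saddle point and the minima on both sides kept as optimised at B3LYP-D3(BJ)/def2-SVP, the barrier in electronic energy above the separated molecules in the gas phase comes to 6.0 kcal/mol at B3LYP-D3(BJ)/def2-SVP, 9.7 kcal/mol at M06-2X/6-31G(d), 3.8 kcal/mol at PBE0-D3(BJ)/def2-SVP, 7.8 kcal/mol at PBE0-D3(BJ)/def2-TZVP and 13.2 kcal/mol at ωB97M-V/def2-TZVP.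

Now take the level that supplied the geometry as the reference. Going from B3LYP-D3(BJ)/def2-SVP to M06-2X/6-31G(d)//B3LYP-D3(BJ)/def2-SVP, in electronic energy in the gas phase, raises the barrier, counted from the separated molecules, by 3.7 kcal/mol. The next method appears twice, with two different basis sets. With the first of them, going from B3LYP-D3(BJ)/def2-SVP to PBE0-D3(BJ)/def2-SVP//B3LYP-D3(BJ)/def2-SVP, in electronic energy in the gas phase, lowers the barrier, counted from the separated molecules, by 2.2 kcal/mol. With the second, going from B3LYP-D3(BJ)/def2-SVP to PBE0-D3(BJ)/def2-TZVP//B3LYP-D3(BJ)/def2-SVP, in electronic energy in the gas phase, raises the barrier, counted from the separated molecules, by 1.8 kcal/mol.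

Last comes the medium: how far does a continuum solvent move this barrier? Two solvents appear, each in two models. For the first solvent, going from the gas phase to a conductor-like polarizable continuum model of acetonitrile at B3LYP-D3(BJ)/def2-SVP, in electronic energy, lowers the barrier, counted from the separated molecules, by 1.7 kcal/mol. In its second model, going from the gas phase to the SMD (solvation model based on density) continuum model of acetonitrile at B3LYP-D3(BJ)/def2-SVP, in electronic energy, moves the barrier, counted from the separated molecules, by 0.5 kcal/mol: the two values count as about the same. For the other solvent, going from the gas phase to a conductor-like polarizable continuum model of toluene at B3LYP-D3(BJ)/def2-SVP, in electronic energy, moves the barrier, counted from the separated molecules, by 0.8 kcal/mol: the two values count as about the same. In its second model, going from the gas phase to the SMD (solvation model based on density) continuum model of toluene at B3LYP-D3(BJ)/def2-SVP, in electronic energy, moves the barrier, counted from the separated molecules, by 1.0 kcal/mol: the two values count as about the same.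

Where does the step lead? The step shows a reaction energy of -39.4 kcal/mol at ωB97M-V/def2-TZVP//B3LYP-D3(BJ)/def2-SVP in the gas phase, in electronic energy, between the minima at the two ends of the path. It also shows a reaction energy of -30.8 kcal/mol at B3LYP-D3(BJ)/def2-SVP in the gas phase, in electronic energy, between the minima at the two ends of the path.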